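The question: for the step `[CH2:5]=[NH+:9][CH2-:1].CCO[CH:2]=[C:3](C)C>>CCO[C@@H:2]1[CH2:5][NH:9][CH2:1][C:3]1(C)C`, how high is the barrier, how long are the two forming bonds at the transition state, and where on the path does that transition state lie?

The forecaster thought that the unit built on C5, N9 and C1 should be high-lying and strongly nucleophilic because its end carbons carry no stabilising substituents. It reasoned that such a unit should add readily to almost any alkene. As drawn, from left to right, this step is a 1,3-dipolar cycloaddition of an azomethine ylide to an alkene. Partner A is `[CH2:5]=[NH+:9][CH2-:1]`, which bears C1, C5 and N9, and partner B is `CCO[CH:2]=[C:3](C)C`, which bears C2 and C3. Read off the drawing, C5 joins C2 and C1 joins C3, so two bonds form and a five-membered ring closes through N9. The ring carries the ethoxy group on C2 and two methyl groups on C3. C5-N9 and C2-C3 each drop to a single bond.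

The forecaster expected the ethoxy group on C2 to make partner B electron rich. It reasoned that the two partners would therefore be poorly matched electronically. Donation from partner A into partner B should be of limited benefit. The two methyl groups should also obstruct the approach to C3, which would become a quaternary centre. The forecaster concluded that these two handicaps should push the barrier up against the readiness of partner A.

The forecaster expected the two forming bonds to be unequal at the transition state. It reasoned that the ethoxy group should polarise the double bond and make C2 the readier acceptor. C2 should also be the more open end, so C5-C2 should be the shorter bond. C3 should be the less electrophilic end and should bear the burden of the methyl groups, so C1-C3 should stay long. Finally, the forecaster reasoned that a reactive partner A and a strongly exothermic step should place the transition state early.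

Turning to the calculation, the frontier orbitals of the two partners come first. On partner A the relevant levels are the HOMO of partner A at -4.3 eV at B3LYP-D3(BJ)/def2-SVP and the LUMO of partner A at 0.1 eV at B3LYP-D3(BJ)/def2-SVP. On partner B the calculation has the HOMO of partner B at -5.6 eV at B3LYP-D3(BJ)/def2-SVP and the LUMO of partner B at 1.0 eV at B3LYP-D3(BJ)/def2-SVP. The gap from the HOMO of partner A to the LUMO of partner B at B3LYP-D3(BJ)/def2-SVP, 5.3 eV, is smaller than the gap from the HOMO of partner B to the LUMO of partner A at B3LYP-D3(BJ)/def2-SVP, 5.7 eV.

The height of the barrier is the next part of the answer. For the energies, unless the sentence names something else, read every energy as free energy (low modes after Grimme, 1 M) at ωB97M-V/def2-TZVP on geometries from B3LYP-D3(BJ)/def2-SVP in the gas phase and every barrier as measured from the complex of the two partners. Level after level on the same structures (the saddle point and the minima on both sides, from B3LYP-D3(BJ)/def2-SVP), the barrier in free energy (low modes after Grimme, 1 M) above the complex of the two partners in the gas phase reads 10.0 kcal/mol at B3LYP-D3(BJ)/def2-SVP, 10.3 kcal/mol at M06-2X/6-311+G(d,p), 11.5 kcal/mol at M06-2X/def2-TZVP, 11.4 kcal/mol at ωB97X-D/def2-SVP and 11.4 kcal/mol at ωB97M-V/def2-TZVP. The blind forecast of 17.0 kcal/mol for the barrier in free energy (low modes after Grimme, 1 M) above the complex of the two partners at ωB97M-V/def2-TZVP//B3LYP-D3(BJ)/def2-SVP in the gas phase was 5.6 kcal/mol too high. Beyond the saddle point the calculation reaches a reaction energy of -56.9 kcal/mol in free energy (low modes after Grimme, 1 M) between the minima at the two ends of the path at ωB97M-V/def2-TZVP//B3LYP-D3(BJ)/def2-SVP in the gas phase.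

The second part of the answer concerns the two forming bonds. The optimised structure has C5-C2 measuring 2.53 Å at the transition state. The forecast of 2.20 Å for C5-C2 was 0.33 Å too short. Across the other new bond the same structure has C1-C3 measuring 2.36 Å. The forecast of 2.45 Å for C1-C3 was 0.09 Å too long, which counts as a hit. The guess that C5-C2 would be the shorter of the two forming bonds did not hold. In the finished ring the calculation has C5-C2 measuring 1.55 Å at the product end of the path and C1-C3 measuring 1.55 Å.

The third part of the answer is the position of the transition state on the path. By bond order is meant the Wiberg bond order in the IAO basis, by charge the IAO charge, at B3LYP-D3(BJ)/def2-SVP. The two new bonds show a C5-C2 bond order of 0.25 at the transition state and a C1-C3 bond order of 0.27. Among the bonds inherited from the partners, the same structure shows a C5-N9 bond order of 1.31, a C2-C3 bond order of 1.54 and an N9-C1 bond order of 1.34. C5-C2 has made 25% of its change in bond order, and C1-C3 has made 27% of its change in bond order. The two forming bonds have made 26% of their change in bond order on average, alongside a synchronicity of 0.95 at the transition state. C1-C3 and C5-C2 are about equally far along at the transition state. The path runs in one stage. The blind forecast that the transition state would be early holds: the transition state is early.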